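The step to follow is `C[O:8][C:9]CC1OCCO1.CC[SiH3:5]>>CC[SiH2:5][C@@H:9](CC1OCCO1)[O:8]C`. As drawn, C9 bears two substituents and carries no hydrogen: the methoxy oxygen O8, which holds a methyl group, and a methylene group. That methylene group leads on to a five-membered ring with two oxygen atoms in it. Si5 bears an ethyl group, two further hydrogens and H5. As drawn, from left to right, this step is an insertion of a singlet carbene into the Si-H bond of a hydrosilane. Partner A is `C[O:8][C:9]CC1OCCO1`, which bears O8 and C9, and partner B is `CC[SiH3:5]`, which bears H5 and Si5.

Reading across the arrow, two bonds form, C9-Si5 and C9-H5, and one breaks, Si5-H5. In the product, C9 bears four different groups: the silyl group, the former H5, O8 and the methylene group. The ethyl group, the ring and the methyl group on O8 keep their bonds throughout. Three atoms therefore carry all of the drawn change, and several questions are open. Does silicon reach C9 ahead of the hydrogen, or do both arrive in step? How much of the Si5-H5 bond remains when the new bonds begin to form? Which partner gives electrons? What does each partner pay to reach its shape, and how high is the barrier?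

The geometry comes first. The optimised saddle point, with a single imaginary frequency of 103i cm-1, has 2.32 Å for C9-Si5 and 2.17 Å for C9-H5 and 1.53 Å for Si5-H5 at the transition state. For comparison, the path starts from Si5-H5 at 1.50 Å at the reactant end of the path. The new bonds finish as C9-Si5 at 1.92 Å at the product end of the path and C9-H5 at 1.11 Å.

To say how far each bond has come, a measure of bonding is needed. Bond orders are Wiberg bond orders in the IAO basis and charges are IAO charges, at B3LYP-D3(BJ)/def2-SVP. The calculation assigns a C9-Si5 bond order of 0.34 at the transition state, a C9-H5 bond order of 0.11 and an Si5-H5 bond order of 0.81. The link between C9 and the methoxy oxygen carries an O8-C9 bond order of 1.44. In terms of progress, C9-Si5 has made 34% of its change in bond order, C9-H5 has made 11% of its change in bond order, and Si5-H5 has made 14% of its change in bond order. On the question of sequence, at the transition state, C9-Si5 is further along than C9-H5. The three forming and breaking bonds have made 20% of their change in bond order on average at the transition state, and the transition state is early.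

Which atoms move in the imaginary mode? C9-Si5 makes up 51% of the stretching of the three forming and breaking bonds in the imaginary mode, and C9-H5 makes up 48% of the stretching of the three forming and breaking bonds in the imaginary mode.

Now the direction of electron flow. Partner A has given up 0.12 e of charge at the transition state, and partner B has taken up 0.12 e of charge at the transition state. On the orbital side, the gap from the HOMO of partner A to the LUMO of partner B at B3LYP-D3(BJ)/def2-SVP, 6.2 eV, is smaller than the gap from the HOMO of partner B to the LUMO of partner A at B3LYP-D3(BJ)/def2-SVP, 7.2 eV.

The remaining questions concern energy. What follows is electronic energy at ωB97M-V/def2-TZVP on geometries from B3LYP-D3(BJ)/def2-SVP in the gas phase, with each barrier counted from the complex of the two partners, wherever nothing else is named. What does bending each partner into shape cost? The electronic distortion energy of partner A at B3LYP-D3(BJ)/def2-SVP in the gas phase, 0.7 kcal/mol, is smaller than that of partner B, 7.4 kcal/mol. Opposite these costs stands an electronic interaction energy of -13.6 kcal/mol between the two distorted partners at the transition state at B3LYP-D3(BJ)/def2-SVP in the gas phase.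

How high, then, is the climb? The calculation arrives at a barrier of 1.8 kcal/mol in electronic energy above the complex of the two partners at ωB97M-V/def2-TZVP//B3LYP-D3(BJ)/def2-SVP in the gas phase. The step ends with a reaction energy of -68.1 kcal/mol in electronic energy between the minima at the two ends of the path at ωB97M-V/def2-TZVP//B3LYP-D3(BJ)/def2-SVP in the gas phase.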